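`C[N:6]1[C:5](=[O:9])[C:8](=O)[C:2](Cl)=[C:3]1c1c(F)c(F)c(F)c(F)c1F>>C/[N:6]=[C:3](\c1c(F)c(F)c(F)c(F)c1F)[C:2](Cl)=[C:8]=O.[C-:5]#[O+:9]`

`C[N:6]1[C:5](=[O:9])[C:8](=O)[C:2](Cl)=[C:3]1C1CCCC1>>C/[N:6]=[C:3](\C1CCCC1)[C:2](Cl)=[C:8]=O.[C-:5]#[O+:9]`

The pair shown is made of two reactions of a single class: each time, from left to right as drawn, a loss of carbon monoxide from a pyrrole-2,3-dione to an imidoylketene.

Both the pentafluorophenyl member and the cyclopentyl member start from the same kind of five-membered ring, built from N6, C5, C8, C2 and C3, with a methyl group on N6, a chlorine on C2, and a carbonyl oxygen on each of C5 and C8; O9 is the one on C5. The left-hand side of each reaction is this single ring molecule. The right-hand side of each holds two molecules: carbon monoxide, made of C5 and O9, and an open chain running from N6 through C3 and C2 to C8, which ends in the ketene oxygen. Two bonds are gone on the right: N6-C5 breaks and C5-C8 breaks. No pair of atoms is bonded on the right that is unbonded on the left. Four bonds between atoms that are already joined differ as drawn. N6-C3 rises to a double bond. C8-C2 rises to a double bond. C5-O9 rises to a triple bond. C2-C3 drops to a single bond.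

The one group that is changed stands on C3: a pentafluorophenyl ring in the pentafluorophenyl member, a cyclopentyl ring in the cyclopentyl member. On both sides it sits directly on C3, an atom whose bonds change, next to N6 and C2. C5 and C8 lie further off.

A difference of 1.0 kcal/mol or less is too close to call; above that, the lower reaction energy is the more negative or less positive one; only the kind of energy changes; level and medium stay B3LYP-D3(BJ)/def2-SVP and the gas phase; the same structures, optimised at B3LYP-D3(BJ)/def2-SVP, are used for both kinds of energy, and the harmonic frequencies come from that level; one definition serves both members: right-hand side less left-hand side, taken between the separate, relaxed molecules of the two sides; a molecule's zero-point-corrected energy takes in, beside the electronic energy, the energy that its harmonic vibrations keep at absolute zero.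

The pentafluorophenyl member has a reaction energy of 43.8 kcal/mol in electronic energy, the cyclopentyl member one of 48.1 kcal/mol; the two differ by 4.3 kcal/mol, with the pentafluorophenyl member the lower.

In the zero-point-corrected energy, 39.0 kcal/mol is computed as the reaction energy of the pentafluorophenyl member, 43.3 kcal/mol as that of the cyclopentyl member; the pentafluorophenyl member's reaction energy is the lower of the two, by 4.3 kcal/mol.

On paper, the cyclopentyl member's reaction forwards and the pentafluorophenyl member's backwards add up to an exchange, whose energy is the cyclopentyl member's reaction energy less the pentafluorophenyl member's.

The shifts from electronic energy to the zero-point-corrected energy are -4.8 kcal/mol (the pentafluorophenyl member) and -4.8 kcal/mol (the cyclopentyl member): the difference stays at +4.3 kcal/mol, the same to the tenth.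

For 252 counted pairs from 158 reactions of the class, a reaction energy shifts by 4.8 kcal/mol in the median, a difference by 0.1 kcal/mol (sizes only); eight in ten differences change by 0.2 kcal/mol at most; ranking is possible in electronic energy for 196 pairs: in the zero-point-corrected energy the ranking comes out the same in 195, opposite in none, too close to call in 1; this pair was itself counted for the class.

For one more pair from the class, estimate the difference in the zero-point-corrected energy by the one in electronic energy; eight times out of ten the two lie within 0.2 kcal/mol; in 195 of the 196 ranked pairs the lower member stays the same; for a single reaction energy the median shift is 4.8 kcal/mol: at least twice a difference's 0.1 kcal/mol; the 0.2 kcal/mol reflects how the differences scatter, not how accurate the harmonic treatment is.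

In this pair the difference is the same to the tenth at both settings, within the rule's 0.2 kcal/mol; and the pentafluorophenyl member keeps the lower reaction energy from electronic energy to the zero-point-corrected energy.

How often such an estimate holds was counted on some computed cases of the class; for further cases it may hold less often.

With the geometries unchanged, a better level, ωB97M-V/def2-TZVP, gives electronic reaction energies of +33.5 kcal/mol for the pentafluorophenyl member and +38.9 kcal/mol for the cyclopentyl member.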